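How far does the barrier of this rearrangement depend on the calculation behind it, and what should I allow for on a next step of the same sort?

Look at what sits on the reacting carbons in `[H]/N=[C:7](/O)[C:9]([OH:1])=[C:8](C)C>>[H]/N=[C:7](/O)[C:8](C)(C)/[C-:9]=[O+:1]/[H]`: O1 is a hydroxyl oxygen on C9, C8 carries two methyl groups, and C7 carries a hydroxyl group and a double bond to a nitrogen that bears one hydrogen. Sorted by what happens to the bonds, this step stands with steps that start from one molecule, from a public data set, recomputed alike, in which likewise a carbon-carbon bond forms, a carbon-carbon bond breaks, a carbon-oxygen single bond becomes a double bond and a carbon-carbon double bond becomes a single bond. Of a structure only the changing bonds, and which of them have an atom in common, decide on membership; 10 non-hydrogen atoms is the largest member's size.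

The reactant is an enol: C9 and C8 share the carbon-carbon double bond, O1 stands on C9, and a single bond joins C9 to C7. In this one step, the carbon C7 moves to the neighbouring carbon: C7-C8 forms and C9-C7 breaks. C9-C8 drops to a single bond, and C9-O1 rises to a double bond. At the saddle point, C7, C8 and C9 form a three-membered ring, and O1 lies outside it. In the product, the new C7-C8 bond gives C8 four carbon neighbours: C7, C9 and the two methyl carbons. C9 now bears just C8 and O1, with a formal negative charge, while O1 bears its hydrogen and a formal positive charge.

Electronic energies in the gas phase, barriers from the minimum at the reactant end of the path; both levels on geometries from B3LYP-D3(BJ)/def2-SVP. Between B3LYP-D3(BJ)/def2-SVP and ωB97M-V/def2-TZVP this step's barrier moves by -2.4 kcal/mol: from 65.8 kcal/mol to 63.4 kcal/mol. Eight of ten of the 73 steps of its class computed alike show a move between -4.4 kcal/mol and -0.3 kcal/mol, with a median of -2.7 kcal/mol: this step lies inside that span. For a next step computed alike expect the barrier at ωB97M-V/def2-TZVP within 2.4 kcal/mol of its barrier at B3LYP-D3(BJ)/def2-SVP plus the class's median: the sum lay that near in eight of ten or more of the steps counted. This step's own barriers, 65.8 kcal/mol at B3LYP-D3(BJ)/def2-SVP and 63.4 kcal/mol at ωB97M-V/def2-TZVP, differ by 2.4 kcal/mol; adding the median gives 63.1 kcal/mol and leaves 0.3 kcal/mol: within the allowance. This step belongs to the 73 steps counted.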